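In `C[CH:1](C)[CH:7]=O.O[NH2:6]>>C[CH2:1]C.O=[CH:7][NH:6]O`, four bonds change: C1-H6 forms, C7-N6 forms, N6-H6 breaks and C1-C7 breaks. Sorted by what happens to the bonds, this step stands with steps that start from two molecules, from a public data set, recomputed at one level, in which likewise a carbon-hydrogen bond forms, a carbon-nitrogen bond forms, a carbon-carbon bond breaks and a hydrogen-nitrogen bond breaks. The sorting looks at the changing bonds and at which of them share an atom, at nothing beyond in the molecules; the members hold up to 10 non-hydrogen atoms.

What does the carbon partner bring to these bonds? This molecule is isobutyraldehyde. C7 is its carbonyl carbon, with a double bond to oxygen, one hydrogen and the single bond to C1. C1 carries two methyl groups and one hydrogen, and its third carbon neighbour is C7.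

What does the nitrogen partner bring? This molecule is hydroxylamine. N6 carries a hydroxyl group, H6 and one further hydrogen. Both starting molecules are drawn neutral, with no ring in either.

Which atoms make up the reacting centre? There are four: C1, C7, N6 and H6. At the saddle point they form a ring of four atoms.

What is new in the products? C1 now bears the former H6 in the place of C7, and that molecule is propane. N6 now bears C7 in the place of H6, and that molecule is a formamide whose nitrogen carries a hydroxyl group.

In this class two molecules meet at the saddle point; level, geometries and harmonic frequencies: B3LYP-D3(BJ)/def2-SVP, gas phase; both barriers count from the separated molecules. The energy that vibrations keep at absolute zero, the zero-point energy, differs between starting point and saddle point: that difference is added to the electronic barrier. -1.5 kcal/mol: that is the correction of this step, whose barrier is 55.6 kcal/mol in electronic energy and 54.1 kcal/mol with zero-point energy. 88 steps of the class are counted: their median correction is -1.9 kcal/mol, and four of five run from -2.9 kcal/mol to -0.5 kcal/mol; this step's correction lies inside that range. A margin of 1.4 kcal/mol around the electronic barrier less 1.9 kcal/mol took in at least four in five of these steps: keep it for a further step. The rule's answer for this step is 53.7 kcal/mol, the calculated barrier 54.1 kcal/mol; they part by 0.4 kcal/mol: inside the margin. With the geometries unchanged, a better level, ωB97M-V/def2-TZVP, gives this step an electronic barrier of 63.7 kcal/mol.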